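The groups at the reacting atoms can be read off the drawing `[CH:3]#[N+:2][CH2-:7].C[Si](C)(C)O[CH:8]=[CH2:6]>>C[Si](C)(C)O[C@H:8]1[CH2:7][N:2]=[CH:3][CH2:6]1`. As drawn, from left to right, this step is a 1,3-dipolar cycloaddition of a nitrile ylide to an alkene. In the nitrile ylide `[CH:3]#[N+:2][CH2-:7]`, the positively charged N2 stands between the two carbons that react: C3 bears one hydrogen and is triply bonded to N2, while C7 is a methylene carbon with the formal negative charge. The alkene `[CH2:6]=[CH:8]O[Si](C)(C)C` carries a trimethylsilyloxy group and one hydrogen on C8, and C6 is its unsubstituted methylene end. A new bond, C3-C6, joins the hydrogen-bearing carbon of the ylide to that methylene end. A second new bond, C7-C8, joins the methylene carbon of the ylide to the oxygen-bearing carbon of the alkene. C6-C8 drops to a single bond. The product `C[Si](C)(C)O[C@@H:8]1[CH2:6][CH:3]=[N:2][CH2:7]1` is a five-membered ring of C3, N2, C7, C8 and C6, with a carbon-nitrogen double bond between N2 and C3 and no formal charges. In this ring C8 is a stereocentre, bearing the oxygen, one hydrogen, C7 and C6. A solvent model enters by single points alone, on the geometries optimised in the gas phase; the level is B3LYP-D3(BJ)/def2-SVP throughout, and the kind of energy is electronic; each barrier stands above the separated molecules. For this step the calculation gives a barrier of 7.7 kcal/mol in the gas phase and of 9.0 kcal/mol in a conductor-like polarizable continuum model of toluene: a change of +1.3 kcal/mol. Across the 166 steps counted in this class, the median of the shifts is +1.0 kcal/mol, and +0.5 kcal/mol to +1.5 kcal/mol is the span of eight in ten; this step, itself counted, lies within that span. For a further step that belongs to this class, add 1.0 kcal/mol to its barrier in the gas phase to estimate the one in the conductor-like model of toluene; the margin on that is 0.5 kcal/mol (so far does the span reach from its median); the margin tells how well the one medium's barrier can stand in for the other's, nothing on the continuum model's accuracy. Worked through for this step, 7.7 kcal/mol plus 1.0 kcal/mol equals 8.7 kcal/mol; the calculation in the conductor-like model of toluene gives 9.0 kcal/mol, a distance of 0.3 kcal/mol, inside the margin; with nothing added the gap would be 1.3 kcal/mol.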